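Let us begin with what the forecaster could see: the drawn structures, the list of bonds that change, the level and the medium. It saw no number from the calculation, neither an energy nor a length. Here is the reaction on the board: `COc1ccc(C(=O)Nc2cnc3c(c2)C[N@H+:10]([C@:5](C)(Oc2ccccc2)[O-:9])CC3(C)C)cc1C(F)(F)F.[nH:8]1cccc[c:11]1=[O:3]>>c1c(cc(C(F)(F)F)c(OC)c1)C(Nc1cnc2c(C[N:10]([C@@:5](Oc3ccccc3)(C)[OH:9])CC2(C)C)c1)=O.c1[c:11]([OH:3])[n:8]ccc1`. What happens here is a proton relay through 2-pyridone which converts a zwitterionic tetrahedral adduct into the neutral form.

We read the left side first. In the substrate N10 carries H10 and a positive charge, and O9 on C5 carries a negative charge. C5 also bears a methyl group and a phenoxy group. In the pyridone H8 sits on N8, and O3 is double-bonded to C11. On the right, the former H8 sits on O9, the former H10 sits on O3, and N10 is neutral. Two bonds form, O9-H8 and H10-O3, and two break, N10-H10 and N8-H8.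

Now the forecaster's reasoning. The forecaster reasoned that separated charges on nearby atoms would be poorly stabilised in the gas phase. The forecaster judged O9 to be the strongest base present and N8-H8 to be fairly acidic. It expected H8 to move first and with little resistance. The forecaster pictured one concerted but asynchronous event. The remaining barrier should come mainly from reorganising the ring formed by the two partners and from moving H10 onto O3. At the saddle point H8 should sit near or past the midpoint, with N8-H8 clearly stretched. The forecaster reasoned that O3 would pull on H10 only once H8 had largely left. It expected N10-H10 to be only moderately stretched.

We turn to the calculation. The origin of geometries and energies is OrbMol v2, a neural network potential. Counting starts at the starting minimum, with gas-phase free energy (1 atm, 298 K, Grimme's treatment of low modes); in that minimum the molecules lie together as a single complex.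

The step has a barrier of 2.3 kcal/mol. The blind forecast of 3.0 kcal/mol for the barrier came out 0.7 kcal/mol too high. For the balance of the step we find a reaction energy of -1.1 kcal/mol from the first minimum to the last, the products lying together as one complex. Only one starting arrangement and conformer of the partners was followed.

Next we look at the saddle point itself, beginning with the two bonds that form. O9-H8 in the transition structure, 1.14 Å, is shorter than H10-O3, 1.53 Å. In the product we find O9-H8 at 0.99 Å at the end of the path and H10-O3 measuring 1.00 Å in the path's last minimum. The Wiberg bond orders were taken from GFN2-xTB. For the forming pair we write down an O9-H8 bond order of 0.52 at the saddle point and an H10-O3 bond order of 0.17. Around C5 and C11 the board gets a C5-O9 bond order of 1.13, an N10-C5 bond order of 0.79 and an O3-C11 bond order of 1.38.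

That leaves the two bonds that break. On N10 we find N10-H10 measuring 1.04 Å at the path's reactant end and N10-H10 measuring 1.09 Å in the transition structure. The forecast of 1.18 Å for N10-H10 proved 0.09 Å too long. This bond carries an N10-H10 bond order of 0.72. Over on the pyridone, the bond to N8 carries an N8-H8 bond order of 0.35. Its lengths complete the board, with N8-H8 of length 1.05 Å in the path's first minimum and N8-H8 measuring 1.36 Å in the transition structure. The forecast of 1.35 Å for N8-H8 came out 0.01 Å too short. The potential was built to copy ωB97M-V in def2-TZVPD. To match DFT on similar steps, the energy of the saddle point was lowered by three tenths of a kcal/mol.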